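Which bonds change when this amino imine splits in two, and how high is the barrier of the step? Let us read the drawing together. In `[H]/[N:3]=[CH:8]/[C:7](=C)[C:9](C)(CC)[NH2:6]>>[H]/[N:6]=[C:9](\C)CC.C=[C:7]=[CH:8][NH2:3]`, C9 carries a methyl group, an ethyl group and the amino nitrogen N6, and its neighbour C7 carries a terminal methylene group. On the other side of C7 stands C8, which bears one hydrogen and is double-bonded to N3, and N3 bears one hydrogen of its own. A class here gathers steps in which the same bonds change; in this step a hydrogen-nitrogen bond forms, a carbon-carbon bond breaks, a hydrogen-nitrogen bond breaks, a carbon-carbon single bond becomes a double bond, a carbon-nitrogen single bond becomes a double bond and a carbon-nitrogen double bond becomes a single bond; its fellow members are steps that start from one molecule, from a public data set, recomputed here. Of a structure only the changing bonds, and which of them have an atom in common, decide on membership; 10 non-hydrogen atoms is the largest member's size. The reactant is one open-chain molecule, with the amino group at C9 and the imine at C8 on either side of C7. H6 is one of the two hydrogens on N6, and the imine nitrogen N3 is the atom that receives it. N3-H6 forms and N6-H6 breaks. C9-C7 breaks, and the one molecule becomes two. C9-N6 rises to a double bond, C8-C7 rises to a double bond, and N3-C8 drops to a single bond. At the saddle point the reacting atoms form a ring of six atoms: N3, C8, C7, C9, N6 and H6. One product, `[H]/[N:6]=[C:9](\C)CC`, is an imine with one hydrogen on N6. The other, `C=[C:7]=[CH:8][NH2:3]`, is an allene whose C7 stands between two double bonds and whose N3 bears two hydrogens. Electronic energies in the gas phase, barriers from the minimum at the reactant end of the path; both levels on geometries from B3LYP-D3(BJ)/def2-SVP. The barrier of this step: 51.0 kcal/mol at B3LYP-D3(BJ)/def2-SVP; 59.6 kcal/mol at ωB97M-V/def2-TZVP; the move, +8.6 kcal/mol. Over 46 steps of the class, computed alike, that change has a median of +7.7 kcal/mol; its middle eight tenths run from +5.1 kcal/mol to +9.6 kcal/mol: this step lies inside that span. For a next step of this class computed alike, add the class's median to its barrier at B3LYP-D3(BJ)/def2-SVP and allow 2.6 kcal/mol either way for the barrier at ωB97M-V/def2-TZVP: the sum lay that near in eight of ten or more of the steps counted. This step's own barriers, 51.0 kcal/mol at B3LYP-D3(BJ)/def2-SVP and 59.6 kcal/mol at ωB97M-V/def2-TZVP, differ by 8.6 kcal/mol; with the median added the sum reads 58.7 kcal/mol and misses by 0.9 kcal/mol: within the allowance. This step is one of the 46 steps counted.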